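What has to be known before any energy? First, what stands around the sulfur in this step: `COC[C:5]1=[CH:7][CH2:6][S:9](=O)(=O)[C:8]1(C)C>>COC[C:5]([CH:7]=[CH2:6])=[C:8](C)C.O=[S:9]=O`. S9 carries two oxygens and sits in a ring of five atoms: C5, C7, C6, S9 and C8. C6 is a methylene carbon bonded to S9. C8, the other carbon bonded to S9, carries two methyl groups. C5, next to C8, carries the methoxymethyl group, and C7 bears one hydrogen.

As drawn, from left to right, this step is a cheletropic loss of sulfur dioxide from a 3-sulfolene to a diene.

As drawn, C6-S9 and C8-S9 break, and S9 leaves with its two oxygens. C6-C7 rises to a double bond, C5-C8 rises to a double bond, and C7-C5 drops to a single bond.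

What stays open? How high is the saddle point, and how much of that number belongs to the level chosen? The saddle point and the minima on both sides were optimised at B3LYP-D3(BJ)/def2-SVP; every other level here is a single point on those structures. Here the level is B3LYP-D3(BJ)/def2-SVP in the gas phase, energies are told in electronic energy and a barrier is measured from the reactant at its lowest located minimum, save where something else is named.

The first thing to ask is what a change of level does to the barrier. What does a change of basis set alone do? In the calculation, with B3LYP-D3(BJ)/def2-SVP as the reference, B3LYP-D3(BJ)/6-31G(d)//B3LYP-D3(BJ)/def2-SVP gives a barrier, counted from the reactant at its lowest located minimum, that is 3.4 kcal/mol higher, in electronic energy in the gas phase. And what of B3LYP-D3(BJ)/def2-TZVP? As computed, with B3LYP-D3(BJ)/def2-SVP as the reference, B3LYP-D3(BJ)/def2-TZVP//B3LYP-D3(BJ)/def2-SVP gives a barrier, counted from the reactant at its lowest located minimum, that is 5.5 kcal/mol higher, in electronic energy in the gas phase. The last level changes functional and basis set at once. What does that do to the number? On the same structures, with B3LYP-D3(BJ)/def2-SVP as the reference, ωB97X-D/def2-TZVP//B3LYP-D3(BJ)/def2-SVP gives a barrier, counted from the reactant at its lowest located minimum, that is 15.9 kcal/mol higher, in electronic energy in the gas phase.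

What remains is the height of the saddle point itself. From the calculation, keeping the structures of the saddle point and of the minima on both sides as B3LYP-D3(BJ)/def2-SVP gave them, the barrier in electronic energy above the reactant at its lowest located minimum in the gas phase is 22.4 kcal/mol at B3LYP-D3(BJ)/def2-SVP, 25.8 kcal/mol at B3LYP-D3(BJ)/6-31G(d), 27.9 kcal/mol at B3LYP-D3(BJ)/def2-TZVP and 38.3 kcal/mol at ωB97X-D/def2-TZVP.

One more question concerns the two sides of the step, taken apart: sulfur dioxide and the diene `C=CC(COC)=C(C)C` against `COCC1=CCS(=O)(=O)C1(C)C`. How far apart in energy do they lie? The calculation opens with a reaction energy of 15.0 kcal/mol between the separate, relaxed molecules of the two sides, in electronic energy at B3LYP-D3(BJ)/def2-SVP in the gas phase. Next stands a reaction energy of 17.5 kcal/mol between the separate, relaxed molecules of the two sides, in electronic energy at B3LYP-D3(BJ)/6-31G(d)//B3LYP-D3(BJ)/def2-SVP in the gas phase. Then comes a reaction energy of 17.2 kcal/mol between the separate, relaxed molecules of the two sides, in electronic energy at B3LYP-D3(BJ)/def2-TZVP//B3LYP-D3(BJ)/def2-SVP in the gas phase. Last of all stands a reaction energy of 21.6 kcal/mol between the separate, relaxed molecules of the two sides, in electronic energy at ωB97X-D/def2-TZVP//B3LYP-D3(BJ)/def2-SVP in the gas phase.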